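The bonds to make and break, by their atom labels, come straight off the drawn reaction: `C[N:5]=[C:3]=O.C/[CH:4]=[CH:9]\N>>C[N:5]1[C:3](=O)[C@H:9](N)[C@@H:4]1C`. The steps of one class all share one pattern of changing bonds between the same elements; in this step a carbon-carbon bond forms, a carbon-nitrogen bond forms, a carbon-carbon double bond becomes a single bond and a carbon-nitrogen double bond becomes a single bond; the members are steps that start from two molecules, taken from a public data set and computed anew. Of a structure only the changing bonds, and which of them have an atom in common, decide on membership; 10 non-hydrogen atoms is the largest member's size. C3-C9 forms and N5-C4 forms, C9-C4 drops to a single bond and N5-C3 drops to a single bond. The molecule on the left is methyl isocyanate, with a methyl group on N5 and with C3 doubly bonded to N5 on one side and to oxygen on the other. Its partner is an enamine, a three-carbon chain with an amino group at one end: C9 carries that amino group and one hydrogen, C4 carries a methyl group and one hydrogen, and the amino and methyl groups stand cis across C9-C4. The new links join the carbon of the isocyanate to the amino-bearing carbon, and the isocyanate nitrogen to the methyl-bearing carbon. The product is a beta-lactam, a four-membered ring of N5, C3, C9 and C4. In that ring C3 is the carbonyl carbon, N5 bears its methyl group, C9 the amino group and C4 the other methyl group, and C9 and C4 are drawn as stereocentres. The geometries come from B3LYP-D3(BJ)/def2-SVP; the barriers, electronic energies in the gas phase, count from the separated molecules. This step's barrier reads 36.4 kcal/mol at B3LYP-D3(BJ)/def2-SVP and 36.8 kcal/mol at ωB97M-V/def2-TZVP, a move by +0.4 kcal/mol. The 85 steps of its class computed alike show +2.7 kcal/mol in the median for that change, eight of ten between +1.2 kcal/mol and +4.6 kcal/mol: this step lies under the lower end of that span. What carries over to a next step computed alike is the barrier at B3LYP-D3(BJ)/def2-SVP plus the class's median, with an allowance of 1.9 kcal/mol, as an estimate of the barrier at ωB97M-V/def2-TZVP: the sum lay that near in eight of ten or more of the steps counted. Left as it stands, this step's 36.4 kcal/mol at B3LYP-D3(BJ)/def2-SVP lies 0.4 kcal/mol from its barrier at ωB97M-V/def2-TZVP; the sum with the median, 39.1 kcal/mol, is 2.3 kcal/mol off, outside the allowance; for this one step adding the median widens the miss. The 85 steps counted include this step.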